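`[CH2:5]=[CH:2][CH:1]=[CH2:6].FC(F)[CH:8]=[O:9]>>FC(F)[C@@H:8]1[CH2:5][CH:2]=[CH:1][CH2:6][O:9]1`

`c1coc(/[CH:6]=[CH:1]/[CH:2]=[CH2:5])c1.FC(F)[CH:8]=[O:9]>>FC(F)[C@@H:8]1[CH2:5][CH:2]=[CH:1][C@H:6](c2ccco2)[O:9]1`

The pair shown is made of two reactions of a single class: each time, from left to right as drawn, a hetero-Diels-Alder reaction of a diene with a heterodienophile.

One group separates the two reactions: C6 of the diene carries a hydrogen in the hydrogen member and a 2-furyl group in the 2-furyl member. On the left-hand side of the hydrogen member stand an open-chain diene of four carbons, C5, C2, C1 and C6 in a row, with double bonds C5-C2 and C1-C6, and an aldehyde whose C8-O9 double bond has a difluoromethyl group on C8. The left-hand side of the 2-furyl member holds that aldehyde and the diene with the furan ring attached at C6. Each right-hand side is one molecule, a six-membered ring of C8, C5, C2, C1, C6 and O9. Two bonds are new in both reactions: C5-C8 forms, and C6-O9 forms. C5-C2 drops to a single bond, C1-C6 drops to a single bond and C8-O9 drops to a single bond, while C2-C1 rises to a double bond. The 2-furyl group sits directly on C6, one of the atoms whose bonds change, on both sides of its reaction. In the product it stands on the ring carbon bonded to O9, outside the new ring.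

Gas phase and electronic energy are common to the four reaction energies; both reaction energies are defined alike: the difference between the separate, relaxed molecules of the two sides, with the left-hand side subtracted; reactants and products keep the structures optimised at B3LYP-D3(BJ)/def2-SVP, at whichever level their energy is computed; lower means more negative or less positive, and a lower member is named only where the two differ by more than 1.0 kcal/mol.

The hydrogen member has a reaction energy of -33.9 kcal/mol at B3LYP-D3(BJ)/def2-SVP, the 2-furyl member one of -25.7 kcal/mol; the hydrogen member's reaction energy is the lower of the two, by 8.2 kcal/mol.

For the reaction energy at ωB97M-V/def2-TZVP the calculation returns -33.9 kcal/mol for the hydrogen member and -28.9 kcal/mol for the 2-furyl member, so that the hydrogen member lies 5.0 kcal/mol lower.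

The difference, the 2-furyl member's reaction energy less the hydrogen member's, is what a formal exchange would cost or give: the 2-furyl member's reaction forwards together with the hydrogen member's backwards.

The step from B3LYP-D3(BJ)/def2-SVP to ωB97M-V/def2-TZVP changes the reaction energy of the hydrogen member by 0.0 kcal/mol and that of the 2-furyl member by -3.2 kcal/mol; the difference between the two changes by 3.2 kcal/mol, from +8.2 kcal/mol to +5.0 kcal/mol.

Within the class (1,499 counted pairs from 1,358 reactions), a pair's difference changes by a median of 0.5 kcal/mol, against 1.3 kcal/mol for a reaction energy alone, both as sizes; in eight pairs out of ten the change is 1.3 kcal/mol or less; for the 1,075 pairs that can be ranked at B3LYP-D3(BJ)/def2-SVP, the ranking at ωB97M-V/def2-TZVP is the same in 960, reversed in 2 and too close to call in 113; this pair is one of the pairs counted for the class.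

For one more pair from the class, no correction is applied: the difference at B3LYP-D3(BJ)/def2-SVP is taken over at ωB97M-V/def2-TZVP, and eight times out of ten that misses by 1.3 kcal/mol or less; the lower member stays the lower in 960 of 1,075 pairs that can be ranked; a difference changes by 0.5 kcal/mol in the median, a reaction energy on its own shifts by 1.3 kcal/mol: at least twice as much; the 1.3 kcal/mol reflects how the differences scatter, not how accurate either level is.

This pair's own difference changes by 3.2 kcal/mol between the two settings, outside the rule's 1.3 kcal/mol; the ranking is the same both times: the hydrogen member lies lower at B3LYP-D3(BJ)/def2-SVP and at ωB97M-V/def2-TZVP.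

How often such an estimate holds was counted on some computed cases of the class; for further cases it may hold less often.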